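Look at what sits on the reacting atoms, and take the diazo compound `COC(=O)[C:6](C(=O)OC)=[N+:2]=[N-:4]` for a start. C6 carries two ester groups and is joined to N2, which bears a formal positive charge; N4, at the end of the chain, bears a formal negative charge. Now the alkyne `COC(=O)C[C:8]#[CH:9]`. What do you find on its two reacting carbons? C8 carries a methylene group with an ester group on it, and C9 carries one hydrogen. Here is the reaction as drawn: `COC(=O)[C:6](C(=O)OC)=[N+:2]=[N-:4].COC(=O)C[C:8]#[CH:9]>>COC(=O)C[C:8]1=[CH:9][C:6](C(=O)OC)(C(=O)OC)[N:2]=[N:4]1`. The step drawn here, read from left to right, is a 1,3-dipolar cycloaddition of a diazo compound to an alkyne.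

Which bonds must change? C6-C9 forms, and N4-C8 forms. C6-N2 drops to a single bond. C9-C8, a triple bond on the left, is drawn as a double bond on the right. Count the atoms of the product's ring and you reach five: C6, C9, C8, N4 and N2. In the saddle point of this step, the reacting atoms form a ring of five atoms.

Where was that saddle point located? The saddle point and the minima on both sides were optimised at B3LYP-D3(BJ)/def2-SVP, and every other level you meet today is a single point on those structures. What does a change of level do to the barrier of this step? How high is that barrier at each level? And what reaction energy goes with each level?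

For all that comes next, the level is B3LYP-D3(BJ)/def2-SVP in the gas phase, the energies are given in electronic energy and a barrier is counted from the separated molecules, unless something else is named.

Begin with the changes, and with the dispersion term of the geometry's own level: at B3LYP-D3(BJ)/def2-SVP, in electronic energy, the D3(BJ) dispersion term lowers the barrier, counted from the separated molecules, by 9.3 kcal/mol. Now take a single point at another level: from B3LYP-D3(BJ)/def2-SVP to PBE0-D3(BJ)/def2-TZVP//B3LYP-D3(BJ)/def2-SVP the barrier, counted from the separated molecules, rises by 2.4 kcal/mol; both barriers are in electronic energy in the gas phase. One level remains: from B3LYP-D3(BJ)/def2-SVP to ωB97X-D/def2-TZVP//B3LYP-D3(BJ)/def2-SVP the barrier, counted from the separated molecules, rises by 7.9 kcal/mol; both barriers are in electronic energy in the gas phase.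

How high, then, is the barrier itself? In the same order of levels, one set of structures, the saddle point and the minima on both sides as optimised at B3LYP-D3(BJ)/def2-SVP, gives a barrier in electronic energy above the separated molecules in the gas phase of 15.2 kcal/mol at B3LYP-D3(BJ)/def2-SVP, 24.5 kcal/mol at B3LYP/def2-SVP, 17.6 kcal/mol at PBE0-D3(BJ)/def2-TZVP and 23.1 kcal/mol at ωB97X-D/def2-TZVP.

Now turn to the two ends of the step, the separate reactants on one side and `COC(=O)CC1=CC(C(=O)OC)(C(=O)OC)N=N1` on the other. What does the whole step come to? You start from a reaction energy of -42.4 kcal/mol at B3LYP-D3(BJ)/def2-SVP in the gas phase, in electronic energy, between the separate, relaxed molecules of the two sides. Beside it stands a reaction energy of -35.0 kcal/mol at B3LYP/def2-SVP//B3LYP-D3(BJ)/def2-SVP in the gas phase, in electronic energy, between the separate, relaxed molecules of the two sides. Then comes a reaction energy of -46.5 kcal/mol at PBE0-D3(BJ)/def2-TZVP//B3LYP-D3(BJ)/def2-SVP in the gas phase, in electronic energy, between the separate, relaxed molecules of the two sides. The series closes with a reaction energy of -42.8 kcal/mol at ωB97X-D/def2-TZVP//B3LYP-D3(BJ)/def2-SVP in the gas phase, in electronic energy, between the separate, relaxed molecules of the two sides.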